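Let us begin with what the forecaster could see: the drawn structures and the bonds that change, and no number from the calculation at all. On the board we write the step: `CC(C)c1cccc[n:6]1.CO[CH2:9][Br:3]>>CO[CH2:9][n+:6]1ccccc1C(C)C.[Br-:3]`. As drawn, from left to right, this step is a Menshutkin-type alkylation of an azine at nitrogen by an alkyl halide. Partner A is `CC(C)c1cccc[n:6]1`, which bears N6, and partner B is `CO[CH2:9][Br:3]`, which bears Br3 and C9.

Partner A has a six-membered ring. N6 sits in that ring, and an isopropyl group stands on the neighbouring ring carbon. In partner B, C9 carries the ether oxygen and Br3, and the oxygen carries a methyl group. The new bond N6-C9 forms, and C9-Br3 breaks. On the right of the board the ring nitrogen carries a formal positive charge and the methoxymethyl group, and bromide stands apart as an anion.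

Now we follow the forecaster's thinking. The forecaster reasoned that the ether oxygen beside C9 would stabilize positive charge developing on that carbon. The forecaster pictured a substitution in which the carbon-bromine bond should be stretched considerably, while the new bond would still be long. It expected such a reactive electrophile to have a lower barrier than an ordinary primary alkyl bromide. The forecaster also thought the isopropyl group would stand in the way of the incoming methylene group, and that this would add to the barrier. It expected N6 to have to approach C9 closely before bonding repaid that cost, which should move the saddle point on along N6-C9. The forecaster concluded that the transition state should be central, because bond breaking would be advanced and the product side stabilized by solvent.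

We turn to the calculation's geometry. For the breaking bond it has a C9-Br3 distance of 2.08 Å at the reactant end of the path. The optimised structure then has a C9-Br3 distance of 2.58 Å at the transition state. The forecast of 2.50 Å for C9-Br3 is 0.08 Å shorter than the calculated value and counts as a hit.

Now we look across the gap between the two reacting atoms. The forming bond comes in with an N6-C9 distance of 2.51 Å. The forecast of 2.10 Å for N6-C9 is 0.41 Å shorter than the calculated value. The path closes with an N6-C9 distance of 1.52 Å at the product end of the path.

How high is the climb? What follows is electronic energy at ωB97M-V/def2-TZVP on geometries from B3LYP-D3(BJ)/ma-def2-SVP (with p functions on hydrogen) in a conductor-like polarizable continuum model of acetonitrile wherever nothing else is named, with each barrier counted from the complex of the two partners; the geometries were optimised in that medium too. The calculation arrives at a barrier in electronic energy above the complex of the two partners at ωB97M-V/def2-TZVP//B3LYP-D3(BJ)/ma-def2-SVP (with p functions on hydrogen) in a conductor-like polarizable continuum model of acetonitrile that comes to 8.5 kcal/mol. The blind forecast of 13.0 kcal/mol for the barrier in electronic energy above the complex of the two partners at ωB97M-V/def2-TZVP//B3LYP-D3(BJ)/ma-def2-SVP (with p functions on hydrogen) in a conductor-like polarizable continuum model of acetonitrile lies 4.5 kcal/mol over the calculated value. Across the whole path we come to a reaction energy of -16.4 kcal/mol in electronic energy between the minima at the two ends of the path at ωB97M-V/def2-TZVP//B3LYP-D3(BJ)/ma-def2-SVP (with p functions on hydrogen) in a conductor-like polarizable continuum model of acetonitrile.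

What does the climb ask of each partner? The electronic distortion energy of partner B at B3LYP-D3(BJ)/ma-def2-SVP (with p functions on hydrogen) in a conductor-like polarizable continuum model of acetonitrile, 7.6 kcal/mol, is larger than that of partner A, 0.3 kcal/mol. Against that cost stands an electronic interaction energy of -7.3 kcal/mol between the two distorted partners at the transition state at B3LYP-D3(BJ)/ma-def2-SVP (with p functions on hydrogen) in a conductor-like polarizable continuum model of acetonitrile. Turning to the frontier orbitals, the gap from the HOMO of partner A to the LUMO of partner B at B3LYP-D3(BJ)/ma-def2-SVP (with p functions on hydrogen), 6.3 eV, is smaller than the gap from the HOMO of partner B to the LUMO of partner A at B3LYP-D3(BJ)/ma-def2-SVP (with p functions on hydrogen), 6.7 eV.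

Now we draw the electrons on the board. The bond orders are of Wiberg's kind, in the IAO basis and the charges are IAO charges, at B3LYP-D3(BJ)/ma-def2-SVP (with p functions on hydrogen). The path opens with Br3 with a charge of -0.24 e at the reactant end of the path and passes through Br3 with a charge of -0.69 e at the transition state. Between the two molecules, partner A has given up 0.12 e of charge at the transition state, and partner B has taken up 0.12 e of charge at the transition state.

How far have the two bonds come? The structure at the top of the climb shows an N6-C9 bond order of 0.14 at the transition state and a C9-Br3 bond order of 0.39. N6-C9 has made 15% of its change in bond order, while C9-Br3 has made 55% of its change in bond order. On average the two forming and breaking bonds stand at 35% of their change in bond order. The blind forecast that the transition state would be central does not hold: the saddle point is early.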